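`C[C:8](=[O:5])[CH:7]=[C:3]=[O:4].[CH2:9]=[O:6]>>C[C:8]1=[CH:7][C:3](=[O:4])[O:6][CH2:9][O:5]1`

`FC(F)(F)[C:8]([CH:7]=[C:3]=[O:4])=[O:5].[CH2:9]=[O:6]>>FC(F)(F)[C:8]1=[CH:7][C:3](=[O:4])[O:6][CH2:9][O:5]1`

One class holds both reactions shown: taken from left to right as drawn, either one is a [4+2] cycloaddition of an alpha-oxoketene with a carbonyl compound to a 1,3-dioxin-4-one.

One group separates the two reactions: C8 carries a methyl group in the methyl member and a trifluoromethyl group in the trifluoromethyl member. On the left-hand side of each reaction stand two molecules: formaldehyde, with C9 double-bonded to O6, and the alpha-oxoketene, with the chain C8, C7, C3. In that chain C8 is a ketone carbon double-bonded to O5, and C3 is the ketene carbon double-bonded to C7 and to O4. On the right-hand side stands one molecule, a six-membered ring of C8, C7, C3, O6, C9 and O5, with O4 outside the ring as the carbonyl oxygen on C3. Both members change the same bonds. Two bonds form, O5-C9 and C3-O6, and they close the ring. C8-C7 rises to a double bond. O5-C8, C7-C3 and C9-O6 each drop to a single bond. The changed group is attached to C8 on both sides: on the left to the ketone carbon, on the right to a ring carbon. C8 is itself an atom whose bonds change, and it stands next to O5, one end of the new O5-C9 bond.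

Lower means more negative or less positive, and a lower member is named only where the two differ by more than 1.0 kcal/mol; both reaction energies are defined alike: the difference between the separate, relaxed molecules of the two sides, with the left-hand side subtracted; reactants and products keep the structures optimised at B3LYP-D3(BJ)/def2-SVP, at whichever level their energy is computed; gas phase and electronic energy are common to the four reaction energies.

The reaction energies at B3LYP-D3(BJ)/def2-SVP are -36.9 kcal/mol (the methyl member) and -35.2 kcal/mol (the trifluoromethyl member); the difference comes to 1.7 kcal/mol, and the lower value belongs to the methyl member.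

At ωB97M-V/def2-TZVP the reaction energy of the methyl member is -35.5 kcal/mol and that of the trifluoromethyl member -34.1 kcal/mol, so that the methyl member lies 1.4 kcal/mol lower.

On paper, the trifluoromethyl member's reaction forwards and the methyl member's backwards add up to an exchange, whose energy is the trifluoromethyl member's reaction energy less the methyl member's.

The shifts from B3LYP-D3(BJ)/def2-SVP to ωB97M-V/def2-TZVP are +1.4 kcal/mol (the methyl member) and +1.1 kcal/mol (the trifluoromethyl member); the difference between the two changes by 0.3 kcal/mol, from +1.7 kcal/mol to +1.4 kcal/mol.

The count for this class covers 824 pairs built from 468 reactions: by size, reaction energies shift by 1.3 kcal/mol in the median and differences change by 0.6 kcal/mol; eight in ten differences change by no more than 1.4 kcal/mol; a lower member can be named at B3LYP-D3(BJ)/def2-SVP in 551 pairs: at ωB97M-V/def2-TZVP the same member is lower in 472, the other in 1, and the call is too close in 78; that count includes this pair.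

If the pair is a new one of this class, take the difference as it stands at B3LYP-D3(BJ)/def2-SVP and use that value at ωB97M-V/def2-TZVP: eight pairs out of ten stay within 1.4 kcal/mol; in 472 of the 551 ranked pairs the lower member stays the same; for a single reaction energy the median shift is 1.3 kcal/mol, two times the difference's 0.6 kcal/mol or more; the 1.4 kcal/mol reflects how the differences scatter, not how accurate either level is.

In this pair the difference changes by 0.3 kcal/mol, within the rule's 1.4 kcal/mol; at B3LYP-D3(BJ)/def2-SVP as at ωB97M-V/def2-TZVP, the lower reaction energy belongs to the methyl member.

How often such an estimate holds was counted on some computed cases of the class; for further cases it may hold less often.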